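The bonds to be made and broken are those between the labelled atoms of `N#Cc1cccc([C@:9]23O[C@H:4]([CH:6]=[CH:5]2)[C:7](C(F)(F)F)=[C:3]3C(F)(F)F)c1>>N#Cc1cccc(-[c:9]2o[cH:4][cH:6][cH:5]2)c1.FC(F)(F)[C:7]#[C:3]C(F)(F)F`. The step drawn here, read from left to right, is a retro-Diels-Alder loss of an alkyne from a 7-oxanorbornadiene to a furan. C9-C3 and C4-C7 are the two bonds that break, and no pair of atoms that starts apart ends up bonded; four other bonds change their order. The reactant is a bridged bicycle: a six-membered carbocycle of C9, C5, C6, C4, C7 and C3, spanned by one oxygen atom that links the bridgeheads C9 and C4. Two carbon-carbon double bonds stand in this carbocycle, C5-C6 and C7-C3. C9 carries no hydrogen: its four bonds go to the oxygen, to C5, to C3 and to a phenyl ring, and that ring has a cyano group meta to C9. C4, the other bridgehead, bears one hydrogen, and C5 and C6 bear one hydrogen each. C3 and C7 each carry a trifluoromethyl group. These two carbons leave as the alkyne: C7-C3 rises to a triple bond, and each end of that triple bond keeps its trifluoromethyl group. The five-membered ring of C9, C5, C6, C4 and the oxygen stays behind as the furan: C9-C5 rises to a double bond, C6-C4 rises to a double bond, and C5-C6 drops to a single bond. In the furan, C9 bears the cyanophenyl ring and C4 bears its hydrogen, each beside the oxygen. Gas phase, electronic energies, barriers from the reactant at its lowest located minimum; the geometries come from B3LYP-D3(BJ)/def2-SVP. From B3LYP/def2-SVP to B3LYP-D3(BJ)/def2-SVP this step's barrier goes from 28.3 kcal/mol to 28.8 kcal/mol: by +0.5 kcal/mol. The class's own record, 153 steps computed alike: a median move of -0.1 kcal/mol, eight of ten from -0.5 kcal/mol to +0.7 kcal/mol: this step lies inside that span. The class's median move, -0.1 kcal/mol, is small: what counts on a next step of this class computed alike is the allowance: the barrier at B3LYP/def2-SVP with the median added came within 0.8 kcal/mol of the barrier at B3LYP-D3(BJ)/def2-SVP in eight of ten or more of these steps. This step's own sum, 28.2 kcal/mol, misses its barrier at B3LYP-D3(BJ)/def2-SVP by 0.6 kcal/mol: within the allowance. With the geometries unchanged, a better level, ωB97M-V/def2-TZVP, gives this step a barrier of 35.8 kcal/mol.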